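Start with the groups at the reacting atoms in this reaction: `C[C:1]#[N+:2][O-:9].COC(=O)[C:7]#[C:8]C(F)(F)F>>COC(=O)[c:7]1[c:1](C)[n:2][o:9][c:8]1C(F)(F)F`. As drawn, from left to right, this step is a 1,3-dipolar cycloaddition of a nitrile oxide to an alkyne.

What sits on the nitrile oxide? A methyl group stands on C1, C1 is triple-bonded to N2, and N2 is single-bonded to O9. N2 bears a formal positive charge and O9 a formal negative charge.

And the alkyne? You see two carbons, C7 and C8, joined by a triple bond, and neither carries a hydrogen. C7 bears a methyl ester group, attached through its carbonyl carbon. C8 bears a trifluoromethyl group. The two ends of the alkyne are different, so you have to read off the drawing which end meets which atom of the nitrile oxide.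

Which pairing does the drawing give? C1 is joined to C7, and O9 is joined to C8: C1-C7 forms and O9-C8 forms, one new carbon-carbon bond and one new carbon-oxygen bond.

What becomes of the bonds already there? C1-N2 and C7-C8 are each drawn triple on the left of the arrow; on the right each is a bond of a ring, and neither is triple. N2-O9 is drawn single on both sides.

What is new in the product? A five-membered ring, drawn with no formal charges. C1 now bears its methyl group and C7 its ester group inside that ring, C8 bears the trifluoromethyl group and the ring oxygen O9, and N2 and O9 carry no substituent.

In this class two molecules meet at the saddle point; level, geometries and harmonic frequencies: B3LYP-D3(BJ)/def2-SVP, gas phase; both barriers count from the separated molecules. Zero-point energy is what a molecule's vibrations keep at absolute zero; a barrier takes in its change from starting point to saddle point. A correction of +0.7 kcal/mol leads from 5.0 kcal/mol in electronic energy to 5.7 kcal/mol with zero-point energy. Over 118 counted reactions of the class: a median of +0.6 kcal/mol, +0.3 kcal/mol to +1.0 kcal/mol for four in five. Among these reactions a correction of +0.6 kcal/mol brought the electronic barrier to the one with zero-point energy, within a margin of 0.4 kcal/mol, in at least four cases in five. For this reaction the sum is 5.6 kcal/mol, the computed barrier 5.7 kcal/mol: a gap of 0.1 kcal/mol, inside the margin.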